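`CC(=O)[C:8]([CH-:4][N+:1](C)=[CH2:6])=[C:7](C)[CH3:10]`

The bonds to be made and broken are H10-C6 and H10-C10, in the step drawn as `CC(=O)[C:8]([CH-:4][N+:1](C)=[CH2:6])=[C:7](C)[CH3:10]>>CC(=O)/[C:8](=[CH:4]/[N:1](C)[CH3:6])[C:7](C)=[CH2:10]`. The step drawn here, read from left to right, is a [1,6] shift of hydrogen from a methyl group, cis to the dipole on the far carbon of the vinyl group, to the methylene end of a vinyl azomethine ylide, giving an N-methyl-1-aminodiene.

The reactant is one neutral molecule with two formal charges, a positive one on N1 and a negative one on C4. N1-C6 is drawn as a double bond, and C6 is the methylene end of the ylide. On the other side of C4, the vinyl group is drawn with C8-C7 as its double bond. C8 bears an acetyl group. C7 bears two methyl groups, and C10 is the one cis to the dipole; H10 is one of its three hydrogens. N1 bears a methyl group of its own.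

In the product, H10-C6 is the new bond and H10-C10 is lost. C6 has become a second methyl group on N1, and C10 a methylene end. The product carries no formal charge on any atom. N1-C6 drops to a single bond. C8-C4 rises to a double bond, C7-C8 drops to a single bond, and C10-C7 rises to a double bond. Across C8-C4 the product is drawn with N1 cis to C7 and trans to the acetyl group.

For both reaction energies the reactant side's energy is taken off the product side's: a difference between the reactant and the product, each at its lowest located minimum; in this class one molecule becomes another; geometries, harmonic frequencies and energies are all computed at B3LYP-D3(BJ)/def2-SVP in the gas phase; 298.15 K, every species an ideal gas at 1 atm; the entropy term means minus the temperature times the entropy of the product side less that of the reactant side, so lost entropy shows as a plus. This step has an electronic reaction energy of -28.3 kcal/mol; in free energy it stands at -27.0 kcal/mol: a correction of +1.3 kcal/mol. As many molecules come out as went in, so free motion is neither won nor lost to speak of: the entropy term alone comes to +0.2 kcal/mol; the remaining +1.1 kcal/mol of the correction comes from zero-point energy and thermal enthalpy. Taking every class together, over 17,607 computed steps in which one molecule becomes another, none larger than 26 non-hydrogen atoms, the corrections centre on a median of +0.1 kcal/mol, with four in five between -1.6 kcal/mol and +3.1 kcal/mol; so the rule by the count of molecules reads, for a step of no known class: its electronic reaction energy unchanged, with 3.0 kcal/mol as the margin. Narrowed to this class (127 counted steps) the median correction is +1.4 kcal/mol and four in five fall between +0.3 kcal/mol and +2.5 kcal/mol; this step's own correction lies inside that range. With the class known, add 1.4 kcal/mol to a further step's electronic reaction energy to get the one in free energy, with a margin of 1.1 kcal/mol (how far that range reaches from its median: at least four in five of the counted steps stay within that margin); what the margin covers is the correction's spread, not the error of a reaction energy; this class's margin exceeds half of its median correction (1.1 kcal/mol against 1.4 kcal/mol): four in five counted steps are corrected the same way, by anything from +0.3 kcal/mol to +2.5 kcal/mol, so the class's rule gives the sign rather than the amount. Worked on this step, the rule by the count of molecules keeps -28.3 kcal/mol; the calculation has -27.0 kcal/mol; the two lie 1.3 kcal/mol apart, inside the count's margin of 3.0 kcal/mol. The class's rule on this step: -28.3 kcal/mol plus 1.4 kcal/mol gives -26.9 kcal/mol, which lies 0.1 kcal/mol from the computed -27.0 kcal/mol, inside the class's margin of 1.1 kcal/mol; of the two the class's rule lands nearer.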